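What do the two molecules of this step carry at their reacting atoms, and which bonds differ between the two sides?

Begin with the drawing, `Cl[C:5](=[CH2:1])[CH:3]=[O:4].CO[C:8](OC)=[CH2:6]>>CO[C:8]1(OC)[CH2:1][C:5](Cl)=[CH:3][O:4][CH2:6]1`: C1 is a methylene end with a chlorine on its neighbour C5, O4 is the aldehyde oxygen on C3, C6 is a second methylene end, and its neighbour C8 carries two methoxy groups. The step drawn here, read from left to right, is a hetero-Diels-Alder reaction of a heterodiene with an alkene.

The heterodiene is `[CH2:1]=[C:5](Cl)[CH:3]=[O:4]`, the chain O4, C3, C5, C1, with a double bond at each end. The alkene is `[CH2:6]=[C:8](OC)OC`, with its double bond between C6 and C8. The right side holds one molecule, `COC1(OC)COC=C(Cl)C1`, a six-membered ring of five carbons and one oxygen.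

Two bonds are new on that side. C1-C8 forms, linking the methylene end of the heterodiene to the substituted alkene carbon. O4-C6 forms, linking the aldehyde oxygen to the other methylene end. None of the drawn bonds is gone entirely. C1-C5 drops to a single bond, C3-O4 drops to a single bond, and C8-C6 drops to a single bond. C5-C3 rises to a double bond, with the chlorine at C5 and O4 at C3. C8 ends with four neighbours: two methoxy oxygens and the ring carbons C1 and C6.

A reaction energy is the difference between the separate, relaxed molecules of the two sides; the two levels differ in how the energy is computed, not in the structures: the geometries are those of B3LYP-D3(BJ)/def2-SVP; the energies are electronic, in the gas phase. From B3LYP-D3(BJ)/def2-SVP to B3LYP-D3(BJ)/def2-TZVP this step's reaction energy goes from -29.3 kcal/mol to -22.7 kcal/mol; that is a shift of +6.6 kcal/mol. For this class (174 counted steps), the median shift is +7.1 kcal/mol and eight of ten fall between +6.6 kcal/mol and +7.9 kcal/mol; this step, one of those counted, lies at the lower end of that span. Given a further step of the class, the class's rule gives that step's reaction energy at B3LYP-D3(BJ)/def2-TZVP as the one at B3LYP-D3(BJ)/def2-SVP plus 7.1 kcal/mol, usually to within 0.8 kcal/mol, that span's farthest reach from its median; that margin is on the change of level alone. This step by the rule: -29.3 kcal/mol plus 7.1 kcal/mol comes to -22.2 kcal/mol; the calculation at B3LYP-D3(BJ)/def2-TZVP has -22.7 kcal/mol, a gap of 0.5 kcal/mol, inside the margin.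

How often such an estimate holds was counted on some computed cases of the class; for further cases it may hold less often.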